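As a synthetic chemist, I start with what has to change in the drawing. The reaction as drawn is `Cl[C:9](COC/[CH:3]=[CH:1]/[CH:4]=[CH2:8])=[CH2:5]>>Cl[C@@:9]12COC[C@@H:3]1[CH:1]=[CH:4][CH2:8][CH2:5]2`. Two new carbon-carbon bonds have to be made: C8-C5 forms between the two methylene ends, and C3-C9 closes onto the carbon bearing the chlorine. Alongside them, C8-C4, C1-C3 and C5-C9 each drop to a single bond, while C4-C1 rises to a double bond. The step drawn here, read from left to right, is an intramolecular Diels-Alder reaction. The product has a six-membered carbocycle fused to a five-membered ring that holds the oxygen, and the chlorine stays on a ring-fusion carbon. The transition state in the calculation has the cis shape.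

How high is the climb to that saddle point? From which starting point is it reckoned? How far does the number move when the method or the surrounding medium is changed? And where does the step end up?

Any answer needs its terms settled: unless something else is named, an energy here is an electronic energy at ωB97M-V/def2-TZVP on geometries from B3LYP-D3(BJ)/def2-SVP in the gas phase, and a barrier is counted from the reactant at its lowest located minimum. For this saddle point, the calculation gives a barrier of 25.3 kcal/mol in electronic energy above the reactant at its lowest located minimum at ωB97M-V/def2-TZVP//B3LYP-D3(BJ)/def2-SVP in the gas phase.

A barrier is a gap between two points, so the bottom point has to be chosen as well as the top. The same saddle point also carries a barrier of 21.5 kcal/mol in electronic energy above the minimum at the reactant end of the path at ωB97M-V/def2-TZVP//B3LYP-D3(BJ)/def2-SVP in the gas phase.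

Now keep the geometries and change the method. With the saddle point and the minima on both sides kept as optimised at B3LYP-D3(BJ)/def2-SVP, the barrier in electronic energy above the reactant at its lowest located minimum in the gas phase comes to 20.2 kcal/mol at B3LYP-D3(BJ)/def2-SVP, 25.8 kcal/mol at B3LYP/6-31G(d), 24.3 kcal/mol at ωB97X-D/def2-SVP and 25.3 kcal/mol at ωB97M-V/def2-TZVP.

Two of those methods can be set directly against the one that produced the geometries. Set against B3LYP-D3(BJ)/def2-SVP, B3LYP/6-31G(d)//B3LYP-D3(BJ)/def2-SVP raises the barrier, counted from the reactant at its lowest located minimum, by 5.6 kcal/mol, both in electronic energy in the gas phase. Set against B3LYP-D3(BJ)/def2-SVP, ωB97X-D/def2-SVP//B3LYP-D3(BJ)/def2-SVP raises the barrier, counted from the reactant at its lowest located minimum, by 4.1 kcal/mol, both in electronic energy in the gas phase.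

Next come two media, each treated with two continuum models. Going from the gas phase to a conductor-like polarizable continuum model of acetonitrile at B3LYP-D3(BJ)/def2-SVP, in electronic energy, moves the barrier, counted from the reactant at its lowest located minimum, by 0.1 kcal/mol, which counts as about the same, and going from the gas phase to the SMD (solvation model based on density) continuum model of acetonitrile at B3LYP-D3(BJ)/def2-SVP, in electronic energy, moves the barrier, counted from the reactant at its lowest located minimum, by 0.3 kcal/mol, which counts as about the same. Going from the gas phase to a conductor-like polarizable continuum model of toluene at B3LYP-D3(BJ)/def2-SVP, in electronic energy, moves the barrier, counted from the reactant at its lowest located minimum, by 0.1 kcal/mol, which counts as about the same, and going from the gas phase to the SMD (solvation model based on density) continuum model of toluene at B3LYP-D3(BJ)/def2-SVP, in electronic energy, moves the barrier, counted from the reactant at its lowest located minimum, by 0.2 kcal/mol, which counts as about the same.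

That leaves the destination, the fused product `Cl[C@]12CCC=C[C@H]1COC2`. The step closes with a reaction energy of -45.0 kcal/mol in electronic energy between the minima at the two ends of the path at ωB97M-V/def2-TZVP//B3LYP-D3(BJ)/def2-SVP in the gas phase, and beside it stands a reaction energy of -41.5 kcal/mol in electronic energy between the minima at the two ends of the path at B3LYP-D3(BJ)/def2-SVP in the gas phase.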